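`Br[C:9]#[N+:3][O-:2].C[C@H](Br)[CH:7]=[O:8]`

Which groups sit at the reacting atoms? A bromine atom sits directly on C9, and a carbon bearing bromine sits next to C7: `Br[C:9]#[N+:3][O-:2].C[C@H](Br)[CH:7]=[O:8]>>C[C@H](Br)[C@H:7]1[O:2][N:3]=[C:9](Br)[O:8]1`. The step drawn here, read from left to right, is a 1,3-dipolar cycloaddition of a nitrile oxide to a carbonyl group.

What is each molecule? The first, `Br[C:9]#[N+:3][O-:2]`, is bromonitrile oxide. C9 carries the bromine and is joined by a triple bond to N3, N3 carries a formal positive charge, and O2 on N3 carries a formal negative charge. The second, `C[C@H](Br)[CH:7]=[O:8]`, is an aldehyde with three carbons in its chain. C7 bears a hydrogen and a double bond to O8. Its neighbour is a stereocentre with a methyl group, a bromine atom and a hydrogen.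

Which atoms meet? Two bonds form. C9-O8 forms between the carbon end of the nitrile oxide and the carbonyl oxygen. O2-C7 forms between the oxygen end of the nitrile oxide and the carbonyl carbon. At the saddle point the reacting atoms C7, O2, N3, C9 and O8 form a ring of five atoms.

What becomes of the multiple bonds? O8-C7 drops to a single bond. C9-N3, a triple bond in the reactant, is drawn as a double bond in the product.

What is new in the product? The neutral molecule `C[C@H](Br)[C@H:7]1[O:2][N:3]=[C:9](Br)[O:8]1` has a ring of five atoms. C7 now bears O2, O8, a hydrogen and the side chain with the bromine and the methyl group, and it is drawn as a new stereocentre. C9 now bears its bromine, O8 and N3.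

Gas phase, electronic energies, barriers from the separated molecules; the geometries come from B3LYP-D3(BJ)/def2-SVP. This step's barrier reads 7.3 kcal/mol at B3LYP-D3(BJ)/def2-SVP and 9.3 kcal/mol at ωB97M-V/def2-TZVP, a move by +2.0 kcal/mol. The class's own record, 42 steps computed alike: a median move of +2.0 kcal/mol, eight of ten from +1.5 kcal/mol to +2.7 kcal/mol: this step lies inside that span. The barrier at B3LYP-D3(BJ)/def2-SVP with the class's median added came within 0.7 kcal/mol of the barrier at ωB97M-V/def2-TZVP in eight of ten or more of these steps: allow for as much on a next step of the class. On this step itself 7.3 kcal/mol with the median added gives 9.3 kcal/mol, 0.0 kcal/mol from the 9.3 kcal/mol at ωB97M-V/def2-TZVP: within that allowance; taken as it is, the barrier at B3LYP-D3(BJ)/def2-SVP misses that at ωB97M-V/def2-TZVP by 2.0 kcal/mol; this step is itself among the 42 steps counted.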